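Start with what you can read off the drawing, the groups on the reacting atoms: `CC[N:4]=[N+:8]=[N-:1].Fc1ccccc1[C:3]#[CH:9]>>CC[n:4]1[n:8][n:1][c:3](-c2ccccc2F)[cH:9]1`. As drawn, from left to right, this step is a 1,3-dipolar cycloaddition of an azide to an alkyne. What sits on the azide? An ethyl group, whose methylene carbon is bonded to N4, one end of the nitrogen chain N4, N8, N1. The middle atom, N8, carries the formal positive charge, and the other end, N1, carries the formal negative charge. And what sits on the alkyne? C9 is the terminal carbon and bears a hydrogen, while C3 bears a phenyl ring with a fluorine ortho to the ring carbon joined to C3. Which new bonds must you draw? Two: N4-C9 forms between the ethyl-bearing nitrogen and the hydrogen-bearing carbon, and N1-C3 forms between the negatively charged nitrogen and the phenyl-bearing carbon. What becomes of the old bonds? C9-C3 is drawn triple in the alkyne, and N4-N8 and N8-N1 are drawn double in the azide. In the product, these stand as bonds of a five-membered triazole ring, which carries no formal charge. The barriers told here are electronic energies, all at B3LYP-D3(BJ)/def2-SVP; no structure was relaxed in a solvent model: each such model acts on the gas-phase geometries as they are; every barrier is taken from the separated molecules. For this step a barrier of 15.7 kcal/mol in a conductor-like polarizable continuum model of acetonitrile stands beside one of 14.4 kcal/mol in the SMD (solvation model based on density) continuum model of acetonitrile: a change of -1.3 kcal/mol. Among the steps counted for the class, 465 in all, the shift of the barrier has -1.1 kcal/mol as its median and -1.3 kcal/mol to -0.8 kcal/mol as the span of eight in ten; this step, itself counted, lies at the lower edge of that span. When a further step of the class is taken up, the barrier in the conductor-like model of acetonitrile less 1.1 kcal/mol serves as the estimate of the one in the SMD model of acetonitrile, the margin being 0.3 kcal/mol (so far does the span reach from its median); no error of a continuum model is in that margin, only the spread of the shift. For the step at hand, 15.7 kcal/mol less 1.1 kcal/mol gives 14.6 kcal/mol, while the SMD model of acetonitrile gives 14.4 kcal/mol, so that 0.2 kcal/mol lies between the two, inside the margin; without the 1.1 kcal/mol of the rule the gap is 1.3 kcal/mol.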